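`CC(=O)C1(C)CC[C:8](=[O+:7][O-:1])CC1`

Notes to self, drawing first. C8 is a carbon of a six-membered ring, and it carries a two-oxygen chain: O7 sits on C8 and O1 stands at the free end. The labelled step: `CC(=O)C1(C)CC[C:8](=[O+:7][O-:1])CC1>>CC(=O)C1(C)CC[C:8]2(CC1)[O:7][O:1]2`. As drawn, from left to right, this step is a closure of a carbonyl oxide to a dioxirane. The left side is a single molecule, a cyclohexane ring with the carbonyl oxide at C8 and, on the ring carbon across from C8, a methyl group and an acetyl group. C8 is doubly bonded to O7, O7 carries a formal plus charge, and O1 carries a formal minus charge. The right side is also a single molecule, an isomer of the left one, in which C8, O7 and O1 form a three-membered ring, the dioxirane, joined in spiro fashion to the six-membered ring at C8. The one new bond is C8-O1, between the ring carbon and the terminal oxygen. C8-O7 drops to a single bond. The product is drawn with no formal charges on O7 and O1. C8 has three neighbours on the left and four on the right, and O1 has one neighbour on the left and two on the right. Both oxygens are bonded to C8 in the product; on the left only O7 is. None of the three reacting atoms bears a hydrogen, on either side. The class is one in which one molecule becomes another; the two reaction energies told here are taken between the reactant and the product, each at its lowest located minimum, as the product side's energy less the reactant side's; energies, geometries and harmonic frequencies alike come from B3LYP-D3(BJ)/def2-SVP, gas phase; free energies are for ideal gases at 298.15 K, each species at 1 atm; the entropy term of a correction is minus that temperature times the change of entropy, so a loss of entropy gives it a plus sign. This step's reaction energy is -21.1 kcal/mol in electronic energy and -19.1 kcal/mol in free energy: a correction of +2.0 kcal/mol. +1.5 kcal/mol is the entropy term by itself: with the count of molecules unchanged, translation carries over and rotation nearly so; zero-point energy and thermal enthalpy make up the other +0.5 kcal/mol of the correction. Whatever the class, over 17,607 computed steps in which one molecule becomes another, the largest with 26 non-hydrogen atoms, the median correction is +0.1 kcal/mol, four in five from -1.6 kcal/mol to +3.1 kcal/mol; so the rule by the count of molecules reads, for a step of no known class: its electronic reaction energy unchanged, with 3.0 kcal/mol as the margin. Within the class, over 32 counted steps, the correction has its median at +1.1 kcal/mol; +0.3 kcal/mol to +1.6 kcal/mol holds four of five; this step lies over that range. The class's own rule puts the reaction energy in free energy of a further step of the class at its electronic reaction energy plus 1.1 kcal/mol, margin 0.8 kcal/mol, and at least four in five of the counted corrections lie that near the median; what the margin covers is the correction's spread, not the error of a reaction energy; the class's margin, 0.8 kcal/mol, is more than half of its median correction's 1.1 kcal/mol: the class's rule tells the sign of the correction rather than its size. Here the rule by the count of molecules leaves -21.1 kcal/mol as it stands, and the calculation gives -19.1 kcal/mol: a gap of 2.0 kcal/mol, inside that rule's margin of 3.0 kcal/mol. The class's rule, worked likewise: -21.1 kcal/mol plus 1.1 kcal/mol gives -20.0 kcal/mol, and that lies 0.9 kcal/mol from the computed -19.1 kcal/mol, outside the class's margin of 0.8 kcal/mol; on this step the class's rule is the closer of the two.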